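`CC(C)(C)[N+:9](=[CH2:4])[O-:6].C[C:7]#[CH:1]>>CC(C)(C)[N:9]1[CH2:4][C:7](C)=[CH:1][O:6]1`

`CC(C)(C)[N+:9](=[CH2:4])[O-:6].FC(F)(F)[C:7]#[CH:1]>>CC(C)(C)[N:9]1[CH2:4][C:7](C(F)(F)F)=[CH:1][O:6]1`

Taken from left to right as drawn, the one reaction is a 1,3-dipolar cycloaddition of a nitrone to an alkyne and so is the other.

The single change between the methyl member and the trifluoromethyl member is the group on C7, a methyl group in the one and a trifluoromethyl group in the other. The left-hand side of each reaction holds two molecules: the tert-butyl nitrone, in which C4 is double-bonded to N9, N9 carries a formal positive charge and O6 a formal negative charge, and an alkyne, in which C7 is triple-bonded to C1 and C1 bears a hydrogen. The right-hand side holds one molecule, a five-membered ring of N9, C4, C7, C1 and O6. Two bonds form, in both members alike: C4-C7 and O6-C1. C4-N9 drops to a single bond, C7-C1 drops to a double bond, and the formal charges on N9 and O6 are gone. The changed group is bonded directly to C7 on each side, and C7 is an atom whose bonds change. On the left-hand side C7 is the inner carbon of the alkyne, bonded to C1 and the group; on the right-hand side it is a ring carbon, bonded to C4, C1 and the group.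

For both members the reaction energy is taken between the separate, relaxed molecules of the two sides, right-hand side less left-hand side; reaction energies are ranked with their signs, the more negative being the lower, and not ranked at 1.0 kcal/mol or less apart; the four reaction energies are electronic energies, computed for the gas phase; the same structures, those optimised at B3LYP-D3(BJ)/def2-SVP, are used at both levels. The methyl member has a reaction energy of -47.1 kcal/mol at B3LYP-D3(BJ)/def2-SVP, the trifluoromethyl member one of -58.0 kcal/mol; the difference comes to 10.9 kcal/mol, and the lower value belongs to the trifluoromethyl member. The reaction energies at ωB97M-V/def2-TZVP are -47.1 kcal/mol (the methyl member) and -58.2 kcal/mol (the trifluoromethyl member); the difference comes to 11.1 kcal/mol, and the lower value belongs to the trifluoromethyl member. The difference, the trifluoromethyl member's reaction energy less the methyl member's, is itself a reaction energy: that of a formal exchange, the trifluoromethyl member's reaction run forwards and the methyl member's run backwards. Between B3LYP-D3(BJ)/def2-SVP and ωB97M-V/def2-TZVP the shifts in reaction energy are 0.0 kcal/mol for the methyl member, -0.2 kcal/mol for the trifluoromethyl member; with its sign, the difference is -10.9 kcal/mol before and -11.1 kcal/mol after the change, 0.2 kcal/mol apart. From 297 reactions of this class 293 pairs were formed and counted: a pair's difference changes by a median of 0.7 kcal/mol, against 0.9 kcal/mol for a reaction energy alone, both as sizes; in eight pairs out of ten the change is 1.9 kcal/mol or less; 188 pairs can be ranked at B3LYP-D3(BJ)/def2-SVP, and at ωB97M-V/def2-TZVP the ranking is unchanged in 174, reversed in none and lost, as too close, in 14; that count includes this pair. For one more pair from the class, take the difference as it stands at B3LYP-D3(BJ)/def2-SVP and use that value at ωB97M-V/def2-TZVP: eight pairs out of ten stay within 1.9 kcal/mol; the lower member stays the lower in 174 of 188 pairs that can be ranked; for a single reaction energy the median shift is 0.9 kcal/mol, above the difference's 0.7 kcal/mol yet under two times that; the accuracy of either level is not what these counts test. This pair: a change of 0.2 kcal/mol in the difference, within the 1.9 kcal/mol that covers eight pairs in ten; at B3LYP-D3(BJ)/def2-SVP as at ωB97M-V/def2-TZVP, the lower reaction energy belongs to the trifluoromethyl member.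

How often such an estimate holds was counted on some computed cases of the class; for further cases it may hold less often.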